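Reaction first: `C/[CH:8]=[CH:7]\[CH:9]=[CH2:2].COC(OC)[CH:1]=[O:4]>>COC(OC)[C@@H:1]1[CH2:2][CH:9]=[CH:7][C@@H:8](C)[O:4]1`. Reading the left side: C8 carries a methyl group and sits at one end of the diene, C2 at the other end is a bare methylene, and C7 and C9 are the two inner carbons, each with one hydrogen. In the other molecule C1 is the carbonyl carbon of an aldehyde; it holds one hydrogen and, right next to it, the dimethoxymethyl group, a carbon with two methoxy groups. O4 is the carbonyl oxygen and has no substituent of its own.

The step drawn here, read from left to right, is a hetero-Diels-Alder reaction of a diene with a heterodienophile.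

Going by the drawing, two bonds form, C2-C1 and C8-O4. C1-O4 drops to a single bond, C2-C9 and C7-C8 drop to single bonds, and C9-C7 rises to a double bond. On the right side C1 keeps the dimethoxymethyl group, C8 keeps the methyl group, and O4 links the two.

The saddle point and the minima on both sides were optimised at B3LYP-D3(BJ)/def2-SVP in gas phase; every other level here is a single point on those structures. At the saddle point the reacting atoms form a ring of six atoms, and the shape is endo, with the dimethoxymethyl group as the reference group. Open for me: how high does this saddle point stand above the two separated molecules, what does each level give for it, and what does each give for the whole step? And how far does each level sit from the geometry's own?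

Unless something else is named, barriers are counted from the separated molecules and given in electronic energy, in the gas phase, at B3LYP-D3(BJ)/def2-SVP. The reference for everything below is a 19.4 kcal/mol barrier above the separated molecules, in electronic energy at B3LYP-D3(BJ)/def2-SVP in the gas phase. Next comes an 18.6 kcal/mol barrier above the separated molecules, in electronic energy at B3LYP-D3(BJ)/6-31G(d)//B3LYP-D3(BJ)/def2-SVP in the gas phase. Then another functional, with two basis sets, and the calculation has a 17.9 kcal/mol barrier above the separated molecules, in electronic energy at PBE0-D3(BJ)/def2-SVP//B3LYP-D3(BJ)/def2-SVP in the gas phase. Its partner level gives a 20.8 kcal/mol barrier above the separated molecules, in electronic energy at PBE0-D3(BJ)/def2-TZVP//B3LYP-D3(BJ)/def2-SVP in the gas phase. Two further levels remain. One of them gives a 25.1 kcal/mol barrier above the separated molecules, in electronic energy at ωB97M-V/def2-TZVP//B3LYP-D3(BJ)/def2-SVP in the gas phase. The other gives a 25.2 kcal/mol barrier above the separated molecules, in electronic energy at ωB97X-D/6-311+G(d,p)//B3LYP-D3(BJ)/def2-SVP in the gas phase.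

Now the other end of the step, the product, level by level in the same order. The reference here is a reaction energy of -32.6 kcal/mol between the separate, relaxed molecules of the two sides, in electronic energy at B3LYP-D3(BJ)/def2-SVP in the gas phase. Next stands a reaction energy of -32.4 kcal/mol between the separate, relaxed molecules of the two sides, in electronic energy at B3LYP-D3(BJ)/6-31G(d)//B3LYP-D3(BJ)/def2-SVP in the gas phase. The following pair opens with a reaction energy of -41.0 kcal/mol between the separate, relaxed molecules of the two sides, in electronic energy at PBE0-D3(BJ)/def2-SVP//B3LYP-D3(BJ)/def2-SVP in the gas phase. Its partner has a reaction energy of -35.0 kcal/mol between the separate, relaxed molecules of the two sides, in electronic energy at PBE0-D3(BJ)/def2-TZVP//B3LYP-D3(BJ)/def2-SVP in the gas phase. The remaining two are a reaction energy of -33.6 kcal/mol between the separate, relaxed molecules of the two sides, in electronic energy at ωB97M-V/def2-TZVP//B3LYP-D3(BJ)/def2-SVP in the gas phase and a reaction energy of -32.5 kcal/mol between the separate, relaxed molecules of the two sides, in electronic energy at ωB97X-D/6-311+G(d,p)//B3LYP-D3(BJ)/def2-SVP in the gas phase.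

Last, back to the saddle point, and to the distance of each level from the geometry's own, again in the same order.

Set against B3LYP-D3(BJ)/def2-SVP, B3LYP-D3(BJ)/6-31G(d)//B3LYP-D3(BJ)/def2-SVP moves the barrier, counted from the separated molecules, by 0.8 kcal/mol: the two values count as about the same; both barriers are in electronic energy in the gas phase. On to the next pair of levels. Set against B3LYP-D3(BJ)/def2-SVP, PBE0-D3(BJ)/def2-SVP//B3LYP-D3(BJ)/def2-SVP lowers the barrier, counted from the separated molecules, by 1.5 kcal/mol; both barriers are in electronic energy in the gas phase. Set against B3LYP-D3(BJ)/def2-SVP, PBE0-D3(BJ)/def2-TZVP//B3LYP-D3(BJ)/def2-SVP raises the barrier, counted from the separated molecules, by 1.4 kcal/mol; both barriers are in electronic energy in the gas phase. That leaves the final two levels. Set against B3LYP-D3(BJ)/def2-SVP, ωB97M-V/def2-TZVP//B3LYP-D3(BJ)/def2-SVP raises the barrier, counted from the separated molecules, by 5.7 kcal/mol; both barriers are in electronic energy in the gas phase. Set against B3LYP-D3(BJ)/def2-SVP, ωB97X-D/6-311+G(d,p)//B3LYP-D3(BJ)/def2-SVP raises the barrier, counted from the separated molecules, by 5.8 kcal/mol; both barriers are in electronic energy in the gas phase.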